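`[H]/[O+:2]=[C-:5]/[CH2:7][C:1](=O)ON`

C1-C5 forms and C1-C7 breaks in the reaction `[H]/[O+:2]=[C-:5]/[CH2:7][C:1](=O)ON>>NO[C:1](=O)[C:5]([OH:2])=[CH2:7]`. A class here gathers steps in which the same bonds change; in this step a carbon-carbon bond forms, a carbon-carbon bond breaks, a carbon-carbon single bond becomes a double bond and a carbon-oxygen double bond becomes a single bond; its fellow members are steps that start from one molecule, from a public data set, recomputed here. For the class it counts which bonds change and which of them share an atom, nothing else in the molecule; no member has more than 10 non-hydrogen atoms. The reactant is a short open chain of three carbons, C5, C7 and C1. At one end stands C5, drawn with a formal negative charge and joined by a double bond to O2, which bears a hydrogen and a formal positive charge. C5 has a single bond to C7, a methylene carbon, and no further substituent. C7 is bonded in turn to C1, the carbonyl carbon at the other end of the chain, whose single-bonded oxygen carries an amino group. In the same step C5-O2 drops to a single bond and C5-C7 rises to a double bond. At the saddle point three of the four labelled atoms form a ring, and the other labelled atom lies outside it. The product is drawn with no formal charges: C5 now bears a hydroxyl group through O2, the carbonyl carbon C1 and a double bond to C7, a methylene end. The geometries come from B3LYP-D3(BJ)/def2-SVP; the barriers, electronic energies in the gas phase, count from the minimum at the reactant end of the path. The barrier of this step: 23.0 kcal/mol at B3LYP-D3(BJ)/def2-SVP; 26.0 kcal/mol at ωB97M-V/def2-TZVP; the move, +3.0 kcal/mol. For that change the class's median is +2.4 kcal/mol over 62 steps computed alike; eight of ten lie between +0.4 kcal/mol and +3.7 kcal/mol; this step lies inside that span. The barrier at B3LYP-D3(BJ)/def2-SVP with the class's median added came within 2.0 kcal/mol of the barrier at ωB97M-V/def2-TZVP in eight of ten or more of these steps: allow for as much on a next step of the class. Left as it stands, this step's 23.0 kcal/mol at B3LYP-D3(BJ)/def2-SVP lies 3.0 kcal/mol from its barrier at ωB97M-V/def2-TZVP; the class's median added gives a sum of 25.4 kcal/mol, 0.6 kcal/mol away: within the allowance. This step belongs to the 62 steps counted.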